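On seeing `[CH3:6]/[N:8]=[C:4](\[CH3:7])OC` and its products `[CH2:6]=[N:8][C:4](=[CH2:7])OC` and `[H][H]`, the forecaster thought of one elimination in which two hydrogens leave as a pair. What do the drawn structures require? H7 sits on C7, H6 sits on C6, and the chain from C7 through C4 and N8 to C6 links them. C7-H7 breaks, C6-H6 breaks, and H6-H7 forms. With the two hydrogens the four chain atoms close a ring of six reacting atoms.

What has to be known next is the cost. The forecaster reasoned that two bonds from carbon to hydrogen would have to stretch in a single step. It reasoned that the return would be one bond between the hydrogens plus new double-bond character in the chain. The methoxy group on C4 was expected to help only somewhat. On that reasoning the forecaster expected a high barrier.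

Where on the path would the saddle point lie? The forecaster reasoned that the bond between the hydrogens would gain strength only once they are close, so it expected a late transition state. Both breaking bonds should then be stretched well beyond their starting lengths. The forecaster guessed that C6-H6 would be the longer of the two, since it judged the new double bond on the nitrogen side to be the weaker one and to need more progress.

Now the geometry. How long are these bonds to begin with? The calculation gives C7-H7 measuring 1.10 Å at the reactant end of the path and C6-H6 measuring 1.11 Å. At the saddle point it finds 0.90 Å for H6-H7 and 1.69 Å for C7-H7 and 1.74 Å for C6-H6 at the transition state. Of the two breaking bonds, C7-H7 at the transition state, 1.69 Å, is shorter than C6-H6, 1.74 Å.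

Lengths alone do not say how far a bond has changed, and for that a definition is needed: by bond order is meant the Wiberg bond order in the IAO basis, by charge the IAO charge, at B3LYP-D3(BJ)/def2-SVP. On that scale C7-H7 has made 70% of its change in bond order at the transition state, and C6-H6 has made 72% of its change in bond order. For the new bond, H6-H7 has made 64% of its change in bond order. Do the two breaking bonds move apart from each other? The calculation says that along the path C6-H6 and C7-H7 change together, and it gives a synchronicity of 0.97 at the transition state. The chain responds as well, showing C4-C7 with a bond order of 1.42 at the transition state, C4-N8 with a bond order of 1.34 and N8-C6 with a bond order of 1.56.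

How high is the saddle point? A convention comes before any energy: what follows is electronic energy at M06-2X/def2-TZVP on geometries from B3LYP-D3(BJ)/def2-SVP in the gas phase wherever nothing else is named, with each barrier counted from the minimum at the reactant end of the path. The calculation then gives a barrier of 72.8 kcal/mol in electronic energy above the minimum at the reactant end of the path at M06-2X/def2-TZVP//B3LYP-D3(BJ)/def2-SVP in the gas phase. How much hangs on the functional? The same saddle point gives a barrier in electronic energy above the minimum at the reactant end of the path in the gas phase of 66.5 kcal/mol at B3LYP-D3(BJ)/def2-SVP, 73.3 kcal/mol at ωB97M-V/def2-TZVP and 72.8 kcal/mol at M06-2X/def2-TZVP. Across the whole step the calculation gives a reaction energy of 49.0 kcal/mol in electronic energy between the minima at the two ends of the path at M06-2X/def2-TZVP//B3LYP-D3(BJ)/def2-SVP in the gas phase.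

The guesses can now be taken one by one. On the barrier, the blind forecast of 70.0 kcal/mol for the barrier in electronic energy above the minimum at the reactant end of the path at M06-2X/def2-TZVP//B3LYP-D3(BJ)/def2-SVP in the gas phase came out 2.8 kcal/mol too low. On the place of the saddle point along the path, the blind forecast that the transition state would be late holds: this is a late transition state. On the bond at the carbon-side methyl group, the blind forecast of 1.45 Å for C7-H7 at the transition state came out 0.24 Å too short. On the bond at the nitrogen-side methyl group, the forecast of 1.52 Å for C6-H6 came out 0.22 Å too short.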